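Bonds to make and break in `Fc1ccc([N:6]=[N+:7]=[N-:2])cc1.C[C:3]#[C:8]Br>>C[c:3]1[n:2][n:7][n:6](-c2ccc(F)cc2)[c:8]1Br`: N6-C8 and N2-C3 form, and none breaks outright.

The step drawn here, read from left to right, is a 1,3-dipolar cycloaddition of an azide to an alkyne.

What does the azide bring to the step? It brings a chain of three nitrogens, N6, N7 and N2, drawn with a positive formal charge on the central N7 and a negative formal charge on the terminal N2. The other end of the chain, N6, carries a phenyl ring, and that ring has a fluorine para to the nitrogen.

What does the alkyne bring? It brings a triple bond between C3 and C8, and each carbon of that bond has one substituent. C3 bears a methyl group and C8 bears a bromine.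

What is new in the product? A five-membered ring of three nitrogens and two carbons now stands where the open chain and the triple bond were, and the drawing has no formal charge left on any nitrogen. Each ring carbon now has a nitrogen neighbour: the methyl-bearing C3 is bonded to N2, and the bromine-bearing C8 to N6, the nitrogen that bears the aryl ring.

B3LYP-D3(BJ)/def2-SVP, gas phase, for energies, geometries and harmonic frequencies alike; in this class two molecules meet at the saddle point, and both barriers count from the separated molecules. No vibration is ever at rest; what all of them keep at absolute zero is the zero-point energy, and its change enters the barrier. With zero-point energy the barrier of this step reads 15.8 kcal/mol, in electronic energy 15.3 kcal/mol: they differ by the correction, +0.5 kcal/mol. Over 177 counted steps of the class: a median correction of +0.7 kcal/mol, +0.5 kcal/mol to +0.9 kcal/mol for four in five; this step's correction lies at the lower end of that range. With only the electronic barrier of a further step in hand: add 0.7 kcal/mol, keep 0.2 kcal/mol as margin; at least four of five counted steps lay inside. This step's own sum, 16.0 kcal/mol, misses the computed 15.8 kcal/mol by 0.2 kcal/mol: inside the margin.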